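I look first at what sits on the metal. `[Rh+2:6]<-1<-2<-3<-4(<-[n:3]5c(c(cnc5-c5[cH:5]cccn5)OC)CC(C)C)([O:2]C(C)=[O:1])<-[c]5([c]4(C)[c]3(C)[c]2(C)[c-]51C)C>>[Rh+2:6]<-1<-2<-3<-4<-5([c:5]6cccnc6-c6[n:3]5c(c(OC)cn6)CC(C)C)(<-[c]5(C)[c]4(C)[c-]3(C)[c]2([c]51C)C)<-[O:2]=C(C)[OH:1]` In the starting complex Rh6 bears pentamethylcyclopentadienyl and acetate. The pyrimidine ring also holds Rh6 through N3, and an isobutyl group sits on the ring carbon beside N3. A methoxy group sits on the next carbon along. The pyridine ring hangs from the pyrimidine ring, and C5 on that ring carries H5. O2 holds the acetate on Rh6, and O1 is its free oxygen. Though it is not drawn, at the start C5 is in contact with Rh6. The step is a carbon-hydrogen cleavage at rhodium in which a bound carboxylate takes the hydrogen. As drawn, Rh6-C5 and H5-O1 form, and C5-H5 breaks. The system is a singly charged cation, computed without a counterion. Behind the coordinates and energies stands OrbMol v2 (a neural network potential). Here is the blind forecast. The forecaster had the structures, the kind of step and a remark on the starting form, and no number.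

The forecaster took Rh6 for a cationic half-sandwich centre with a bulky, electron-rich ring, and it saw O1, the free oxygen of the singly bound acetate, as the internal base. It reasoned that C5 already touched Rh6, so little of the approach remained to pay for, and that the cost lay in twisting the biaryl toward planarity, stretching C5-H5 and turning O1 toward H5. It judged that the cationic metal activated C5 and that the electron-poor pyridine ring made H5 fairly acidic, which pointed to a concerted transfer, early to middle. Against this it weighed the isobutyl group beside N3, which crowded the ring on the metal, and the strain of bringing the pyridine nitrogen close to the diazine side, and it settled on a moderate barrier, a little above that of an unhindered case. For the end it set a strong Rh6-C5 bond against a neutral acid held through its carbonyl oxygen, a weak ligand next to anionic acetate, in a strained chelate, and it called the balance about even and a little uphill. At the saddle it pictured Rh6-C5 almost finished and C5-H5 clearly stretched, with the hydrogen about midway to O1.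

Now I test it. OrbMol v2 imitates ωB97M-V/def2-TZVPD, and a small network taught at that level on similar steps corrected its electronic energies. I take the energies next. The scale is gas-phase electronic energy, from the first minimum. The step needs a climb of 5.9 kcal/mol to the saddle point. The barrier is that of a single initial conformer. The barrier counts from the form with one free carboxylate arm, not from the chelate. The guess for the barrier, 15.0 kcal/mol, came out 9.1 kcal/mol too high. Counted from the start, the final form is 9.8 kcal/mol lower. On the end minus the start the forecaster gave 2.0 kcal/mol, which is 11.8 kcal/mol too high. Zero-point energy is missing from the electronic energies, while a hydrogen moves in this step.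

I move to the geometry. Rh6-C5 is 2.59 Å at the start, 2.22 Å in the transition state and 2.03 Å at the end. For Rh6-C5 in the transition structure the guess stood at 2.20 Å, 0.02 Å too short. C5-H5 is 1.09 Å at the start and 1.32 Å at the transition state. The guess for C5-H5 at the saddle, 1.36 Å, lay 0.04 Å too long. I stay with the moving atom. H5-O1 runs from 1.33 Å in the transition state to 0.98 Å at the end. At the start Rh6-O2 is 2.05 Å, at the transition state 2.10 Å, at the end 2.17 Å. The angles finish the picture. The angle C5-H5-O1 measures 167° in the transition structure. The angle O2-Rh6-C5 measures 100° in the transition structure. At the saddle point the angle N3-Rh6-C5 is 77°, at the end 78°.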